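Start with what sits on the reacting atoms in the drawing: `[CH2:9]=[S+:7][O-:4].CC(C)(C)C(=O)[CH:1]=[CH2:8]>>CC(C)(C)C(=O)[C@@H:1]1[O:4][S:7][CH2:9][CH2:8]1`. As drawn, from left to right, this step is a 1,3-dipolar cycloaddition of a sulfine (a thiocarbonyl oxide) to an alkene. The sulfine `[CH2:9]=[S+:7][O-:4]` is a chain of three heavy atoms. At one end stands C9, a methylene carbon, doubly bonded to S7, the sulfur with the formal plus charge. At the other end stands O4, the oxygen with the formal minus charge, singly bonded to S7. The alkene partner `[CH2:8]=[CH:1]C(=O)C(C)(C)C` is a vinyl ketone, with its double bond between C1 and C8. C8 is the open methylene end and carries no substituent. C1 carries one hydrogen and the ketone carbonyl, and the carbonyl carbon bears a tert-butyl group. The product `CC(C)(C)C(=O)[C@H:1]1[CH2:8][CH2:9][S:7][O:4]1` is a single neutral molecule built on a saturated five-membered ring of O4, S7, C9, C8 and C1. Two new bonds close that ring. C9-C8 forms between the two methylene carbons, and O4-C1 forms between the sulfine oxygen and the carbon that bears the ketone. C9-S7 drops to a single bond, and C8-C1 drops to a single bond. The formal charges on S7 and O4 are gone in the product. C9 and C8 are now ring methylene groups. C1 is now a stereocentre, drawn with one defined configuration, and it is the ring carbon bonded to O4. In this class two molecules become one; geometries, harmonic frequencies and energies are all computed at B3LYP-D3(BJ)/def2-SVP in the gas phase; each reaction energy is the difference between the separate, relaxed molecules of the two sides: what the product side has, less what the reactant side has. This step's reaction energy is -46.1 kcal/mol in electronic energy and -40.9 kcal/mol with zero-point energy: a correction of +5.2 kcal/mol. The correction is a change in zero-point energy, the energy that every vibration keeps even at absolute zero: where two molecules join, part of their translation and rotation turns into new vibrations, which add to the product side's zero-point energy. Taking every class together, over 22,029 computed steps in which two molecules become one, none larger than 28 non-hydrogen atoms, the corrections have their median at +4.5 kcal/mol; +3.4 kcal/mol to +5.6 kcal/mol holds four in five; so a step of no known class is estimated by its electronic reaction energy plus 4.5 kcal/mol, with 1.1 kcal/mol as the margin. That count is mostly of cycloadditions, though, and a whole class of any kind can lie outside its margin. Set apart as this class, 512 counted steps show a median correction of +4.7 kcal/mol, with +4.3 kcal/mol to +5.1 kcal/mol for four in five; the step told here stands over that range. The class's rule gives a further step's reaction energy with zero-point energy as its electronic reaction energy plus 4.7 kcal/mol, give or take 0.4 kcal/mol, that range's farthest reach from its median; such a margin covers the correction alone and says nothing of how accurate either reaction energy is. This step by the coarser rule: -41.6 kcal/mol, against -40.9 kcal/mol from the calculation, a gap of 0.7 kcal/mol, inside that rule's margin of 1.1 kcal/mol. Worked with the class's median, -46.1 kcal/mol plus 4.7 kcal/mol comes to -41.4 kcal/mol, 0.5 kcal/mol from the computed -40.9 kcal/mol, outside the class's margin of 0.4 kcal/mol; the nearer estimate is the class's. The def2-SVP basis is too small for the bonds of oxidised sulfur. With the geometries unchanged, a better level, ωB97M-V/def2-TZVP, gives this step an electronic reaction energy of -35.9 kcal/mol.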